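Which bonds have to be made and broken in `[BH3-:7][NH3+:8].C[C:9](CF)=[O:2]>>[BH2:7][NH2:8].C[C@H:9](CF)[OH:2]`? The step drawn here, read from left to right, is a transfer of two hydrogens from an amine borane to a carbonyl group.

Two bonds break, H8-N8 and B7-H7, and two bonds form, H8-O2 and H7-C9. C9-O2 drops to a single bond. H8 passes from N8 to O2, and H7 passes from B7 to C9.

What does the amine borane bring to the step? Its two heavy atoms, B7 and N8, are joined by one bond as drawn. B7 bears three hydrogens, H7 among them, and carries a formal negative charge. N8 also bears three hydrogens, H8 among them, and carries a formal positive charge.

What does the other partner bring? It is a ketone with a chain of three carbons and no formal charge. The carbonyl carbon C9 is double-bonded to O2 and bears a methyl group and a fluoromethyl group. The fluorine stands on the carbon next to C9. Neither C9 nor O2 bears a hydrogen.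

What stays in place? The methyl group, the fluoromethyl group and the two further hydrogens on each of B7 and N8 keep their positions in the drawn connectivity.

What is new in the products? The alcohol has the former H7 on C9 and the former H8 on O2, and C9 is now a stereocentre with a single configuration drawn. In the other product, B7 and N8 each bear two hydrogens and the formal charges are gone. B7-N8 is drawn as a single line on both sides of the arrow.

Barriers from the complex of the two partners, in electronic energy, in the gas phase, on geometries optimised at B3LYP-D3(BJ)/def2-SVP. Counted from the separated molecules this step's barrier at B3LYP-D3(BJ)/def2-SVP is negative, -0.6 kcal/mol: the two first bind to a complex 13.5 kcal/mol below them, and the saddle point still lies below where they started; so the barriers here count from that complex. Keep basis-set superposition in mind: with a double-zeta basis, partners that sit close use each other's basis functions, so the complex and the saddle point both come out a few kcal/mol too low relative to the separated molecules. From B3LYP-D3(BJ)/def2-SVP to ωB97M-V/def2-TZVP this step's barrier goes from 12.9 kcal/mol to 15.5 kcal/mol: by +2.6 kcal/mol. The class's own record, 155 steps computed alike: a median move of +3.4 kcal/mol, eight of ten from +2.4 kcal/mol to +4.3 kcal/mol: this step lies inside that span. Add the class's median to a barrier at B3LYP-D3(BJ)/def2-SVP: in eight of ten or more of these steps the sum lay within 1.0 kcal/mol of the barrier at ωB97M-V/def2-TZVP; on a next step of the class allow for as much. On this step itself 12.9 kcal/mol with the median added gives 16.3 kcal/mol, 0.8 kcal/mol from the 15.5 kcal/mol at ωB97M-V/def2-TZVP: within that allowance; taken as it is, the barrier at B3LYP-D3(BJ)/def2-SVP misses that at ωB97M-V/def2-TZVP by 2.6 kcal/mol; this step is itself among the 155 steps counted.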